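The ketene `C[CH:3]=[C:9]=O` carries a methyl group on its terminal carbon C3, and its central carbon C9 bears the ketene oxygen. The aldehyde `CC(C)OC[CH:4]=[O:6]` carries an isopropoxymethyl group on its carbonyl carbon C4, with O6 as the carbonyl oxygen. Two bonds form, C3-C4 and C9-O6. C3-C9 and C4-O6 each drop to a single bond. The product `CC(C)OC[C@@H]1OC(=O)[C@H]1C` contains a four-membered ring.

From these structures the forecaster reasoned that the methyl group on C3 should lower the barrier somewhat. The forecaster judged that the isopropoxymethyl group on C4 should slightly disfavour the attack of the ketene carbon, and that its effect should stay small at one bond's remove. The forecaster argued that the reaction would have to pay for distorting both molecules into the ring, and that orbital overlap at the saddle point would be poor. For the reaction energy, the forecaster reasoned that exchanging two pi bonds for two sigma bonds should release much energy, and that the four-membered ring should give part of it back.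

From here on, energies are given in electronic energy at ωB97M-V/def2-TZVP//B3LYP-D3(BJ)/def2-SVP in the gas phase, unless something else is named, and a barrier is counted from the separated molecules. The calculation arrives at a barrier in electronic energy above the separated molecules at ωB97M-V/def2-TZVP//B3LYP-D3(BJ)/def2-SVP in the gas phase that comes to 21.7 kcal/mol. As to the height of the climb, the blind forecast of 32.0 kcal/mol for the barrier in electronic energy above the separated molecules at ωB97M-V/def2-TZVP//B3LYP-D3(BJ)/def2-SVP in the gas phase lies 10.3 kcal/mol over the calculated value. The step as a whole carries a -37.6 kcal/mol reaction energy in electronic energy between the separate, relaxed molecules of the two sides at ωB97M-V/def2-TZVP//B3LYP-D3(BJ)/def2-SVP in the gas phase. The blind forecast of -28.0 kcal/mol for the reaction energy in electronic energy between the separate, relaxed molecules of the two sides at ωB97M-V/def2-TZVP//B3LYP-D3(BJ)/def2-SVP in the gas phase lies 9.6 kcal/mol over the calculated value.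

The barrier can also be quoted in other kinds of energy, each number correct for the same saddle point. The first correction is zero-point energy, and with it the saddle point stands at a barrier in electronic energy with zero-point energy above the separated molecules at ωB97M-V/def2-TZVP//B3LYP-D3(BJ)/def2-SVP in the gas phase that comes to 23.4 kcal/mol. Next comes enthalpy, with a barrier in enthalpy above the separated molecules at ωB97M-V/def2-TZVP//B3LYP-D3(BJ)/def2-SVP in the gas phase that comes to 22.7 kcal/mol. Going from electronic energy to enthalpy at B3LYP-D3(BJ)/def2-SVP in the gas phase moves the barrier, counted from the separated molecules, by 0.9 kcal/mol, which counts as about the same. Free energy is the next kind, and here the calculation has a barrier in free energy (harmonic, 1 atm) above the separated molecules at ωB97M-V/def2-TZVP//B3LYP-D3(BJ)/def2-SVP in the gas phase that comes to 35.1 kcal/mol. Going from electronic energy to free energy (harmonic, 1 atm) at B3LYP-D3(BJ)/def2-SVP in the gas phase raises the barrier, counted from the separated molecules, by 13.4 kcal/mol.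

The treatment of low modes after Grimme gives each vibration an entropy between that of a harmonic oscillator and that of a free rotor, closer to the rotor the softer the vibration, while zero-point energy and enthalpy stay harmonic. With that treatment the saddle point stands at a barrier in free energy (low modes after Grimme, 1 atm) above the separated molecules at ωB97M-V/def2-TZVP//B3LYP-D3(BJ)/def2-SVP in the gas phase that comes to 36.3 kcal/mol. The standard state remains, and there the harmonic treatment shows a barrier in free energy (harmonic, 1 M) above the separated molecules at ωB97M-V/def2-TZVP//B3LYP-D3(BJ)/def2-SVP in the gas phase that comes to 33.3 kcal/mol, beside a barrier in free energy (low modes after Grimme, 1 M) above the separated molecules at ωB97M-V/def2-TZVP//B3LYP-D3(BJ)/def2-SVP in the gas phase that comes to 34.4 kcal/mol.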